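`Brc1ccc([C@@H:7]2[CH:2]=[CH:5][S:8]2)cc1>>Brc1ccc(/[CH:7]=[CH:2]/[CH:5]=[S:8])cc1`

`C[C@@H:7]1[CH:2]=[CH:5][S:8]1>>C/[CH:7]=[CH:2]/[CH:5]=[S:8]`

Read from left to right, both reactions drawn here are of one class: each is a four-electron ring opening of a 2H-thiete.

The single change between the two structures stands on C7: the 4-bromophenyl member carries a 4-bromophenyl group at that atom, the methyl member a methyl group. The 4-bromophenyl group is a benzene ring bound to C7 through one ring carbon, with bromine on the ring carbon opposite. Each reactant is a four-membered ring of three carbon atoms and one sulfur atom, and the rest of the two molecules is identical. In that ring, S8 is bound to C7 and to C5, C5 is joined to C2 by a double bond, and C2 is bound to C7, which also bears one hydrogen and is a stereocentre as drawn. In both reactions S8-C7 breaks, and no bond forms between atoms that were unbonded in the reactant. In the same step, C2-C7 rises to a double bond, S8-C5 rises to a double bond and C5-C2 drops to a single bond. The varied group stands directly on C7, an atom of the bond that breaks. Each product is an open-chain thioaldehyde, with the carbon-sulfur double bond at one end of the chain and the varied group on C7 at the other.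

Gaps of 1.0 kcal/mol or less are left uncalled; both members' barriers are counted from the reactant at its lowest located minimum; both kinds of energy rest on the geometries computed at B3LYP-D3(BJ)/def2-SVP, and the harmonic frequencies are computed there too; every barrier below is computed at B3LYP-D3(BJ)/def2-SVP in the gas phase; the zero-point-corrected energy is the electronic energy plus the zero-point energy of the harmonic vibrations.

In electronic energy, the 4-bromophenyl member has a barrier of 14.5 kcal/mol and the methyl member one of 20.8 kcal/mol: the 4-bromophenyl member has the lower barrier, by 6.3 kcal/mol.

In the zero-point-corrected energy the calculation gives 13.7 kcal/mol for the 4-bromophenyl member and 19.3 kcal/mol for the methyl member; between the two lies a gap of 5.6 kcal/mol, the 4-bromophenyl member being the lower.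

Between electronic energy and the zero-point-corrected energy the two barriers move by -0.8 kcal/mol (the 4-bromophenyl member) and -1.5 kcal/mol (the methyl member); the gap between the two, counted as the methyl member's barrier less the 4-bromophenyl member's, changes from +6.3 kcal/mol to +5.6 kcal/mol, by 0.7 kcal/mol.

Over 54 counted pairs, made of 45 reactions of this class, the sizes of the moves have these medians: 0.9 kcal/mol for a barrier, 0.1 kcal/mol for a gap; for eight of ten gaps the move is 0.4 kcal/mol or less; of the 37 pairs whose gap is called in electronic energy, the order in the zero-point-corrected energy is the same in 37, the reverse in none and too close to call in none; this pair is among those counted.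

Where a further pair of the class comes in, the gap in the zero-point-corrected energy is estimated as the gap in electronic energy, plus or minus 0.4 kcal/mol in eight cases of ten; a single barrier is another matter: its median move, 0.9 kcal/mol, is at least twice the gap's, 0.1 kcal/mol; the 0.4 kcal/mol comes from the spread of the gaps' moves and says nothing of the error of the harmonic treatment.

Worked on this pair: a move of 0.7 kcal/mol, beyond the allowance of 0.4 kcal/mol; the pair's order holds: the 4-bromophenyl member has the lower barrier in electronic energy and in the zero-point-corrected energy.

How often such an estimate holds was counted on some computed cases of the class; for further cases it may hold less often.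

Outside that comparison, on the same geometries, the more reliable ωB97M-V/def2-TZVP gives electronic barriers of 22.3 kcal/mol for the 4-bromophenyl member and 26.5 kcal/mol for the methyl member.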